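The forecaster thought at once of a formyl group that shifts from carbon to nitrogen. The reaction as drawn is `C/[C:5](=[N:1]\N)[C@@H:2](O)[CH:7]=O>>C/[C:5]([N:1](N)[CH:7]=O)=[CH:2]\O`.

What can be read off the structures? In the reactant `C/[C:5](=[N:1]\N)[C@@H:2](O)[CH:7]=O` the formyl carbon C7 is bonded to C2, the carbon that bears the hydroxyl group. C2 is bonded to C5, and C5 is doubly bonded to N1, which bears the amino group. In the product `C/[C:5]([N:1](N)[CH:7]=O)=[CH:2]\O` the formyl carbon sits on N1. C7-N1 forms and C2-C7 breaks. C2-C5 rises to a double bond, and C5-N1 drops to a single bond. The four reacting atoms C7, C2, C5 and N1 make up a ring of four at the transition state.

How high did the forecaster expect the barrier to be? The forecaster reasoned that a four-centre shift of this kind would be costly in its geometry and unfavourable in its orbitals. It reasoned that the carbonyl oxygen of the shifting group could ease the cost somewhat. The forecaster argued that the hydroxyl group would support the loosening carbon-carbon bond, and that the amino group would make N1 a good place for C7 to land. The barrier was therefore expected to be large without being prohibitive.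

Where did the forecaster expect the transition state to lie? The forecaster judged that the energies of the two sides should lie close to each other, with the product perhaps somewhat favoured. It reasoned that the transition state should therefore be central. Both partial bonds were expected to be long, and the forming bond to nitrogen was expected to be slightly the shorter of the two, since the forecaster thought carbon-nitrogen bonds intrinsically a little shorter than carbon-carbon bonds.

The RGD1 data set gives the saddle point and the energies: electronic energies at B3LYP-D3/TZVP in the gas phase, each side as the set optimised it. Ours, on the set's geometries, are the bond orders (Wiberg, IAO basis) and the IAO charges, at B3LYP-D3(BJ)/def2-SVP. The set assigned the saddle point to this reaction with a trained classifier, and it reports no path followed from it at a DFT level.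

What does the ring look like at the saddle point? The calculation gives C7-N1 at 1.54 Å and C2-C7 at 2.02 Å at the transition state. The bond orders there show C7-N1 with a bond order of 0.82 and C2-C7 with a bond order of 0.42. On how much of its change each has made: C7-N1 has made 69% of its change in bond order, and C2-C7 has made 58% of its change in bond order. On the average of the two: the two forming and breaking bonds have made 64% of their change in bond order on average. The two bonds of the framework come out as C2-C5 with a bond order of 1.24 and C5-N1 with a bond order of 1.43.

How high is the climb? The calculation gives a barrier above the reactant that comes to 50.1 kcal/mol. For the step as a whole it gives a reaction energy that comes to -3.5 kcal/mol. The way back has a 53.6 kcal/mol reverse barrier above the product.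

Now the verdicts, item by item. On the barrier: the blind forecast of 42.0 kcal/mol for the barrier lies 8.1 kcal/mol under the calculated value. On the breaking bond: the blind forecast of 2.00 Å for C2-C7 at the transition state is 0.02 Å shorter than the calculated value and counts as a hit. On the forming bond: the forecast of 1.90 Å for C7-N1 is 0.36 Å longer than the calculated value. On the position of the saddle point: the blind forecast that the transition state would be central does not hold: the transition state is late.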